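The forecaster pictured the step as a shift of the hydroxyl group across a chain of three carbons. The drawn structures show what has to happen: in `C/[CH:3]=[C:6](/N)[C:5](=[O:7])[OH:4]` the oxygen O4 is bonded to the carboxyl carbon C5, and in `C[C@H:3]([OH:4])[C:6](N)=[C:5]=[O:7]` it is bonded to C3, the carbon that carries the methyl group. C3-O4 forms and C5-O4 breaks. C6, which bears the amino group, lies between the two carbons, so the reacting atoms C3, C6, C5 and O4 close a ring of four atoms at the transition state.

From this ring the forecaster reasoned toward the barrier. It reasoned that the bridging oxygen would have to span two carbons held apart by a third, and that the orbital overlap in so small a ring should be poor. The amino group on C6 was expected to support the product and, through it, the transition state, but this premise is probably mistaken: the product is a ketene, which an amino group usually destabilizes. The forecaster thought that the same group would leave C3 poorly suited to accept an oxygen, so that the help to the barrier should remain small. The methyl group on C3 was expected to steady some positive character at that carbon as O4 arrives.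

On the position of the saddle point, the forecaster argued that the product side should lie above the conjugated acid in energy, and that the transition state would therefore come late. For the geometry it expected C3-O4 to be already fairly short and C5-O4 to be clearly stretched. The oxygen was expected to stay somewhat closer to the carbon that it leaves.

The geometry comes before the energies. The calculation gives C5-O4 measuring 1.34 Å at the reactant end of the path and C3-O4 measuring 1.42 Å at the product end of the path, the two ordinary bonds between which O4 travels. At the saddle point the calculation gives 1.86 Å for C3-O4 and 1.62 Å for C5-O4 at the transition state. How far each bond has changed is read from bond orders; charges are IAO charges and bond orders are Wiberg bond orders in the IAO basis, at B3LYP-D3(BJ)/def2-SVP. By that count the calculation gives a C3-O4 bond order of 0.49 at the transition state and a C5-O4 bond order of 0.63. In the calculation, on average the two forming and breaking bonds stand at 46% of their change in bond order, and along the path the bonds change in one stage.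

The height of the saddle point needs a convention: barriers are counted from the minimum at the reactant end of the path; unless something else is named they are given in electronic energy, in the gas phase, at ωB97M-V/def2-TZVP//B3LYP-D3(BJ)/def2-SVP. The calculation gives a barrier of 70.8 kcal/mol in electronic energy above the minimum at the reactant end of the path at ωB97M-V/def2-TZVP//B3LYP-D3(BJ)/def2-SVP in the gas phase. For the whole step it gives a reaction energy of 31.8 kcal/mol in electronic energy between the minima at the two ends of the path at ωB97M-V/def2-TZVP//B3LYP-D3(BJ)/def2-SVP in the gas phase.

The verdicts can now be taken item by item. On the forming bond, the blind forecast of 1.92 Å for C3-O4 at the transition state came out 0.06 Å too long, which counts as a hit. On the breaking bond, the forecast of 1.82 Å for C5-O4 came out 0.20 Å too long. On the place of the saddle point along the path, the blind forecast that the transition state would be late does not hold: the saddle point is central. On the energy, the blind forecast of 49.0 kcal/mol for the barrier in electronic energy above the minimum at the reactant end of the path at ωB97M-V/def2-TZVP//B3LYP-D3(BJ)/def2-SVP in the gas phase came out 21.8 kcal/mol too low.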